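`CC(=O)[C:8](C)=[N+:1]=[N-:7].FC(F)[C:9]#[CH:6]`

Which bonds among C8, C9, N7 and C6 have to be made, and which are given up, is read from the reaction as drawn: `CC(=O)[C:8](C)=[N+:1]=[N-:7].FC(F)[C:9]#[CH:6]>>CC(=O)[C@:8]1(C)[N:1]=[N:7][CH:6]=[C:9]1C(F)F`. As drawn, from left to right, this step is a 1,3-dipolar cycloaddition of a diazo compound to an alkyne. The diazo compound `CC(=O)[C:8](C)=[N+:1]=[N-:7]` carries a methyl group and an acetyl group on C8; C8 is doubly bonded to N1, and N1 is doubly bonded to the terminal atom N7, with a formal positive charge on N1 and a formal negative charge on N7. The alkyne `[CH:6]#[C:9]C(F)F` has its triple bond between C9 and C6: C6 is the terminal carbon and bears one hydrogen, while C9 bears a difluoromethyl group. Two bonds form: C8-C9 joins the diazo carbon to the substituted alkyne carbon, and N7-C6 joins the terminal nitrogen to the terminal alkyne carbon. C8-N1 drops to a single bond, and C9-C6 drops to a double bond. The product `CC(=O)[C@:8]1(C)[N:1]=[N:7][CH:6]=[C:9]1C(F)F` is an uncharged five-membered ring of C8, N1, N7, C6 and C9, with its two nitrogen atoms adjacent. In this ring, C8 is a stereocentre with four different neighbours, namely the methyl group, the acetyl group, N1 and C9, and it is drawn as one configuration. The geometries come from B3LYP-D3(BJ)/def2-SVP and stay the same at both levels; a reaction energy is the difference between the separate, relaxed molecules of the two sides; the comparison is of electronic energies in the gas phase. For this step the calculation gives a reaction energy of -43.9 kcal/mol at B3LYP/def2-SVP and of -51.5 kcal/mol at B3LYP-D3(BJ)/def2-SVP; the shift is -7.6 kcal/mol. In this class, with 479 steps counted, the median shift is -7.3 kcal/mol and eight of ten fall between -9.5 kcal/mol and -5.5 kcal/mol; this step, one of those counted, lies inside that span. As to a further step of the class, the reaction energy at B3LYP-D3(BJ)/def2-SVP is estimated as the one at B3LYP/def2-SVP less 7.3 kcal/mol, give or take 2.2 kcal/mol (how far that span reaches from its median); that margin is on the change of level alone. Applied to this step, the rule turns -43.9 kcal/mol into -51.2 kcal/mol (less 7.3 kcal/mol); the calculation at B3LYP-D3(BJ)/def2-SVP has -51.5 kcal/mol; the two values lie 0.3 kcal/mol apart, inside the margin.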